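Which bonds have to be made and broken in `CC(C)C[C:9](=O)[O:1]/[C:8](C)=[N:7]/C>>CC(C)C[C:9](=O)[N:7](C)[C:8](C)=[O:1]`?

As drawn, from left to right, this step is a Mumm rearrangement.

N7-C9 is the new bond, and O1-C9 is the bond that is lost. The acyl carbon C9 exchanges O1 for N7 as a partner.

What is the molecule on the left? It is one open-chain molecule in which O1 bridges two carbons, C9 and C8. C9 carries a carbonyl oxygen and an isobutyl group. C8 carries a methyl group and a double bond to N7, and N7 carries a methyl group of its own.

What is the molecule on the right? It is again one open-chain molecule, an imide. N7 now links the two carbonyl carbons, C9 and C8, and O1 has become the carbonyl oxygen of C8.

What happens between C8 and its two other reacting partners? C8-O1 rises to a double bond, and C8-N7 drops to a single bond. O1 and N7 are the two ends of a three-atom chain through C8. C9 is bonded to one end of that chain on the left and to the other end on the right.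

The class is one in which one molecule becomes another; energies, geometries and harmonic frequencies alike come from B3LYP-D3(BJ)/def2-SVP, gas phase; for both reaction energies the reactant side's energy is taken off the product side's: a difference between the reactant and the product, each at its lowest located minimum. This step's reaction energy is -18.5 kcal/mol in electronic energy and -17.6 kcal/mol with zero-point energy: a correction of +0.9 kcal/mol. Zero-point energy is what vibrations hold even at absolute zero; as many molecules leave as entered, and what changes is how stiff the vibrations are. Whatever the class, over 14,077 computed steps in which one molecule becomes another, the largest with 26 non-hydrogen atoms, the corrections have their median at 0.0 kcal/mol; -0.9 kcal/mol to +1.8 kcal/mol holds four in five; without a class to go by, the estimate is the electronic reaction energy itself, give or take 1.8 kcal/mol. +0.9 kcal/mol is the median correction of 147 counted steps of this one class; four in five of them lie from +0.4 kcal/mol to +1.1 kcal/mol; this step's own correction lies inside that range. The class's rule gives a further step's reaction energy with zero-point energy as its electronic reaction energy plus 0.9 kcal/mol, give or take 0.5 kcal/mol, as far as that range reaches from the median; such a margin covers the correction alone and says nothing of how accurate either reaction energy is. This step by the coarser rule: -18.5 kcal/mol unchanged, against -17.6 kcal/mol from the calculation, a gap of 0.9 kcal/mol, inside that rule's margin of 1.8 kcal/mol. With the class's median, -18.5 kcal/mol plus 0.9 kcal/mol, the estimate for this step, -17.6 kcal/mol, meets the computed value to the tenth; here the class's rule comes nearer.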